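Notes to self, groups at the reacting atoms first, straight off the drawing: `C[C@@:9]1(C2OCCO2)[CH2:8][O:6][C:7]1=O>>C[C:9](C1OCCO1)=[CH2:8].O=[C:7]=[O:6]`. As drawn, from left to right, this step is a loss of carbon dioxide from a beta-lactone ([2+2] cycloreversion to an alkene).

The left side is one molecule, `C[C@@:9]1(C2OCCO2)[CH2:8][O:6][C:7]1=O`. Its lactone ring has four atoms, one of them an oxygen. In ring order: C9, then the methylene carbon C8, then O6, then the carbonyl carbon C7, which is bonded back to C9. C9 is the substituted one, with a methyl group, a stereo mark and a dioxolane substituent. That dioxolane is a ring of its own, with five atoms, two of them oxygen, and it is attached through the carbon between those two oxygens. C8 carries two hydrogens, and C7 carries the carbonyl oxygen.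

The right side is two molecules. One is the alkene `C[C:9](C1OCCO1)=[CH2:8]`, where C8 is now a terminal methylene and C9 holds the methyl group and the dioxolane, with no stereo mark left. The other is carbon dioxide, `O=[C:7]=[O:6]`, built from C7, O6 and the carbonyl oxygen.

C9-C7 breaks and C8-O6 breaks, which opens the lactone ring at two places. C9-C8 rises to a double bond. O6-C7 rises to a double bond as well.

The energies are electronic, in the gas phase; both levels are run on one set of geometries, from B3LYP-D3(BJ)/def2-SVP; each reaction energy is taken between the separate, relaxed molecules of the two sides. The reaction energy of this step is -8.1 kcal/mol at B3LYP-D3(BJ)/def2-SVP, -14.8 kcal/mol at B3LYP-D3(BJ)/def2-TZVP: the reaction energy shifts by -6.7 kcal/mol. For this class (172 counted steps), the same change of level shifts the reaction energy by -6.0 kcal/mol in the median, by -6.7 kcal/mol to -5.1 kcal/mol in eight of ten; this step is among those counted and lies at the lower end of that span. With a further step of this class in hand, the estimate of the reaction energy at B3LYP-D3(BJ)/def2-TZVP is the value at B3LYP-D3(BJ)/def2-SVP less 6.0 kcal/mol, give or take 0.9 kcal/mol, that span's farthest reach from its median; it is the shift's spread that the margin measures: how near either level comes to the true value is another matter. This step by the rule: -8.1 kcal/mol less 6.0 kcal/mol comes to -14.1 kcal/mol, where B3LYP-D3(BJ)/def2-TZVP gives -14.8 kcal/mol, 0.7 kcal/mol away, inside the margin.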